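`CCN[C:2]1(C)[NH:7][NH:4]1`

C2-N7 breaks; that is the one bond the drawn structures show as lost. The reactant `CCN[C:2]1(C)[NH:7][NH:4]1` holds C2, N7 and N4 in a ring of three atoms as drawn, with a methyl group and an ethylamino group on C2. In the product `[H]/[N:7]=[NH+:4]\[C-:2](C)NCC` that ring is open: C2 keeps its bond to N4 and carries a formal negative charge, N4 carries a formal positive charge, and N7-N4 rises to a double bond. At the saddle point the reacting atoms form a ring of three atoms. The whole step is `CCN[C:2]1(C)[NH:7][NH:4]1>>[H]/[N:7]=[NH+:4]\[C-:2](C)NCC`.

What has to be known before any barrier for this opening can be quoted? The convention comes ahead of every number: barriers are counted from the minimum at the reactant end of the path; unless something else is named they are given in electronic energy, in the gas phase, at B3LYP-D3(BJ)/def2-SVP. The saddle point and the minima on both sides were optimised at B3LYP-D3(BJ)/def2-SVP, and every other level is a single point on those structures.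

How much does the number depend on the level that is named beside it? Which way does each change of level push it, and by what amount? The sceptic asks for the shifts ahead of the absolute values.

Take the level with the same basis set at the start of the list. The calculation finds that in electronic energy in the gas phase, the change from B3LYP-D3(BJ)/def2-SVP to B3LYP/def2-SVP//B3LYP-D3(BJ)/def2-SVP moves the barrier, counted from the minimum at the reactant end of the path, by 0.3 kcal/mol, which counts as about the same.

Then comes the level that differs in both parts of its name. Here, in electronic energy in the gas phase, the change from B3LYP-D3(BJ)/def2-SVP to M06-2X/def2-TZVP//B3LYP-D3(BJ)/def2-SVP raises the barrier, counted from the minimum at the reactant end of the path, by 6.9 kcal/mol.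

How high, then, is the climb out of the reactant minimum at each level in turn? For the opening of C2-N7, with the saddle point and the minima on both sides kept as optimised at B3LYP-D3(BJ)/def2-SVP, the barrier in electronic energy above the minimum at the reactant end of the path in the gas phase comes to 34.2 kcal/mol at B3LYP-D3(BJ)/def2-SVP, 34.5 kcal/mol at B3LYP/def2-SVP and 41.1 kcal/mol at M06-2X/def2-TZVP.

What does the step cost or return once the product minimum is reached? At the geometry's own level the computed value is a 1.0 kcal/mol reaction energy in electronic energy between the minima at the two ends of the path at B3LYP-D3(BJ)/def2-SVP in the gas phase. The single points yield a 0.9 kcal/mol reaction energy in electronic energy between the minima at the two ends of the path at B3LYP/def2-SVP//B3LYP-D3(BJ)/def2-SVP in the gas phase and a 9.5 kcal/mol reaction energy in electronic energy between the minima at the two ends of the path at M06-2X/def2-TZVP//B3LYP-D3(BJ)/def2-SVP in the gas phase.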